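`C/[CH:9]=[CH:3]/[CH2:6][O:2]/[CH:8]=[CH:4]\c1cc(F)cc(F)c1`

As drawn, the starting ether has a methyl group on C9, a difluorophenyl ring on C4, and O2 sitting between C6 and C8: `C/[CH:9]=[CH:3]/[CH2:6][O:2]/[CH:8]=[CH:4]\c1cc(F)cc(F)c1>>C[C@H:9]([CH:3]=[CH2:6])[C@@H:4](c1cc(F)cc(F)c1)[CH:8]=[O:2]`. Reading the two sides, C4-C9 forms and O2-C6 breaks, C8-O2 rises to a double bond, C6-C3 rises to a double bond, C4-C8 drops to a single bond and C3-C9 drops to a single bond.

The step drawn here, read from left to right, is a Claisen-type [3,3]-sigmatropic rearrangement of an allyl vinyl or allyl aryl ether, sulfide or amine.

From the structures one would expect a barrier close to that of a simple allyl vinyl ether. The forecaster reasoned that the methyl group on C9 should cost little in the chair. The forecaster argued that the aryl group on C4 should add a little to the barrier from a pseudo-axial seat. It reasoned that the same group should also take a little off by stabilising the carbon where the new bond forms. The forecaster reasoned that trading a carbon-oxygen single bond and a carbon-carbon double bond for a carbon-oxygen double bond and a carbon-carbon single bond should pay well. It expected that gain to shrink here through the lost conjugation between the aryl ring and the enol ether double bond. It also expected a cost from trading an internal alkene for a terminal one.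

Now to the energies. Energies are given in electronic energy at ωB97M-V/def2-TZVP//B3LYP-D3(BJ)/def2-SVP in the gas phase and a barrier is counted from the reactant at its lowest located minimum, unless something else is named. The bare electronic energy comes in with a barrier of 30.3 kcal/mol at ωB97M-V/def2-TZVP//B3LYP-D3(BJ)/def2-SVP in the gas phase, in electronic energy, above the reactant at its lowest located minimum. The blind forecast of 28.0 kcal/mol for the barrier in electronic energy above the reactant at its lowest located minimum at ωB97M-V/def2-TZVP//B3LYP-D3(BJ)/def2-SVP in the gas phase came out 2.3 kcal/mol too low.

A chemist planning a reaction may meet other figures for this same saddle point. With zero-point energy the step shows a barrier of 28.8 kcal/mol at ωB97M-V/def2-TZVP//B3LYP-D3(BJ)/def2-SVP in the gas phase, in electronic energy with zero-point energy, above the reactant at its lowest located minimum. Enthalpy gives a barrier of 28.3 kcal/mol at ωB97M-V/def2-TZVP//B3LYP-D3(BJ)/def2-SVP in the gas phase, in enthalpy, above the reactant at its lowest located minimum.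

The free energy of activation is the free-energy gap between the reactant and the transition state, the quantity that sets the rate of a step. The harmonic treatment gives a barrier of 30.8 kcal/mol at ωB97M-V/def2-TZVP//B3LYP-D3(BJ)/def2-SVP in the gas phase, in free energy (harmonic, 1 atm), above the reactant at its lowest located minimum. Treating the low modes after Grimme gives a barrier of 29.9 kcal/mol at ωB97M-V/def2-TZVP//B3LYP-D3(BJ)/def2-SVP in the gas phase, in free energy (low modes after Grimme, 1 atm), above the reactant at its lowest located minimum. With the standard state changed, the harmonic route gives a barrier of 30.8 kcal/mol at ωB97M-V/def2-TZVP//B3LYP-D3(BJ)/def2-SVP in the gas phase, in free energy (harmonic, 1 M), above the reactant at its lowest located minimum. The route after Grimme then gives a barrier of 29.9 kcal/mol at ωB97M-V/def2-TZVP//B3LYP-D3(BJ)/def2-SVP in the gas phase, in free energy (low modes after Grimme, 1 M), above the reactant at its lowest located minimum.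

What about the starting point of the count? The path has a minimum at its reactant end, a starting point of its own. Counting from there gives a barrier of 30.3 kcal/mol at ωB97M-V/def2-TZVP//B3LYP-D3(BJ)/def2-SVP in the gas phase, in electronic energy, above the minimum at the reactant end of the path.

That leaves where the step leads. The step has a -8.5 kcal/mol reaction energy at B3LYP-D3(BJ)/def2-SVP in the gas phase, in electronic energy, between the minima at the two ends of the path. The calculation gives a -11.6 kcal/mol reaction energy at ωB97M-V/def2-TZVP//B3LYP-D3(BJ)/def2-SVP in the gas phase, in electronic energy, between the minima at the two ends of the path. The step shows a -12.4 kcal/mol reaction energy at ωB97M-V/def2-TZVP//B3LYP-D3(BJ)/def2-SVP in the gas phase, in electronic energy, between the reactant and the product, each at its lowest located minimum. The blind forecast of -14.0 kcal/mol for the reaction energy in electronic energy between the reactant and the product, each at its lowest located minimum at ωB97M-V/def2-TZVP//B3LYP-D3(BJ)/def2-SVP in the gas phase came out 1.6 kcal/mol too low, which counts as a hit.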